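`[H]/N=[C:6](/O)[CH:5](O)[C-:2]=[NH2+:8]`

A: Three atoms make up the ring in which the bonds change at the saddle point: C6, C5 and C2. The step is `[H]/N=[C:6](/O)[CH:5](O)[C-:2]=[NH2+:8]>>[H]/N=[C:6](O)\[C:2]([NH2:8])=[CH:5]\O`.

B: Read it off the structures for me. What sits where in the reactant?

A: In `[H]/N=[C:6](/O)[CH:5](O)[C-:2]=[NH2+:8]`, C6 is the carbon that carries the imine nitrogen and a hydroxyl group. It is bonded to C5, which bears a hydrogen and a hydroxyl group of its own. C5 is bonded to C2, drawn with a negative formal charge. C2 is doubly bonded to N8, drawn with a positive formal charge.

B: And in the product?

A: In `[H]/N=[C:6](O)\[C:2]([NH2:8])=[CH:5]\O`, C6 is attached to C2. C6-C2 forms and C6-C5 breaks, so the whole group on C6 moves from one carbon to its neighbour. C2-N8 drops to a single bond, which leaves an amino group on C2. C2-C5 rises to a double bond. Both formal charges are gone from the drawing.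

B: So there are four changing bonds and one migrating group. How high is the saddle point, and how much does that height move when other functionals are applied to these structures?

A: The convention has to be stated before any value: barriers are counted from the minimum at the reactant end of the path; unless something else is named they are given in electronic energy, in the gas phase, at B3LYP-D3(BJ)/def2-SVP.

B: Then give me the heights.

A: The calculation gives this result: with the saddle point and the minima on both sides kept as optimised at B3LYP-D3(BJ)/def2-SVP, the barrier in electronic energy above the minimum at the reactant end of the path in the gas phase comes to 25.0 kcal/mol at M06-2X/def2-TZVP, 26.8 kcal/mol at ωB97M-V/def2-TZVP and 24.1 kcal/mol at B3LYP-D3(BJ)/def2-SVP.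

B: What about the energy between the two ends of the path?

A: For the geometry's own level the calculation gives a reaction energy of -36.9 kcal/mol in electronic energy between the minima at the two ends of the path at B3LYP-D3(BJ)/def2-SVP in the gas phase. The next functional gives a reaction energy of -35.4 kcal/mol in electronic energy between the minima at the two ends of the path at M06-2X/def2-TZVP//B3LYP-D3(BJ)/def2-SVP in the gas phase. The third gives a reaction energy of -33.1 kcal/mol in electronic energy between the minima at the two ends of the path at ωB97M-V/def2-TZVP//B3LYP-D3(BJ)/def2-SVP in the gas phase.

B: Now set each barrier against the geometry's own level. What does the calculation say, in that order?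

A: According to the calculation, going from B3LYP-D3(BJ)/def2-SVP to M06-2X/def2-TZVP//B3LYP-D3(BJ)/def2-SVP, in electronic energy in the gas phase, moves the barrier, counted from the minimum at the reactant end of the path, by 0.9 kcal/mol, which counts as about the same.

B: And the other one?

A: There, going from B3LYP-D3(BJ)/def2-SVP to ωB97M-V/def2-TZVP//B3LYP-D3(BJ)/def2-SVP, in electronic energy in the gas phase, raises the barrier, counted from the minimum at the reactant end of the path, by 2.7 kcal/mol.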